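A: Look at what sits on the ring of `[CH:6]1=[CH:2][C@@H:7](c2ccncc2)[N:4]=[N:9][CH2:3]1`, a six-membered ring with two adjacent nitrogen atoms joined by a double bond. C7, bonded to N4, carries the pyridine ring and one hydrogen. C3, bonded to N9, is a plain methylene. Between them, C2 and C6 share the ring's carbon-carbon double bond.

B: Which bonds have to change to reach `C=C/C=C\c1ccncc1` and `N#N`?

A: C7-N4 breaks and C3-N9 breaks. C7-C2 and C6-C3 rise to double bonds, while C2-C6 drops to a single bond. N9-N4 ends as the triple bond of dinitrogen.

B: What would one expect from the structures alone, with no calculation at hand?

A: The forecaster reasoned that both carbon-nitrogen bonds would go in a single pericyclic event with one transition state. It argued that a stepwise route would cost far more, since one cleavage alone would gain nothing until the second released dinitrogen.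

B: And where should the transition state fall?

A: The new triple bond and the conjugated diene should make the step strongly exothermic. Such a step should have a transition state resembling the reactant, so it should come early.

B: The two breaking bonds differ, though.

A: The forecaster reasoned that charge or radical character developing at C7 would spread into the pyridine ring. C7-N4 should therefore stretch first, with C3-N9 following in the same stage.

B: How high would the barrier be?

A: The forecaster argued that mild heating should be enough for a ring like this, and that the pyridine ring should lower the barrier somewhat.

B: Then let us walk the path. What are the conventions?

A: Unless something else is named, an energy here is an electronic energy at B3LYP-D3(BJ)/def2-SVP in the gas phase, and a barrier is counted from the minimum at the reactant end of the path. The bond orders are of Wiberg's kind, in the IAO basis and the charges are IAO charges.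

B: Where do the two bonds to nitrogen stand on the climb?

A: At 26% of the stretch of the path in which the bonds change the electronic energy at B3LYP-D3(BJ)/def2-SVP in the gas phase is 8.2 kcal/mol above the minimum at the reactant end of the path, with C7-N4 at 1.93 Å (bond order 0.55), C3-N9 at 1.67 Å (0.73).

B: And where is the saddle point?

A: The transition state lies at 30% of the stretch of the path in which the bonds change. On its position, the blind forecast that the transition state would be early holds: judged by how far the bond changes have come, the transition state is early.

B: How high is it?

A: The climb comes out as a barrier of 8.4 kcal/mol in electronic energy above the minimum at the reactant end of the path at B3LYP-D3(BJ)/def2-SVP in the gas phase. Beside it stands a barrier of 13.0 kcal/mol in electronic energy above the minimum at the reactant end of the path at ωB97M-V/def2-TZVP//B3LYP-D3(BJ)/def2-SVP in the gas phase. The blind forecast of 28.0 kcal/mol for the barrier in electronic energy above the minimum at the reactant end of the path at B3LYP-D3(BJ)/def2-SVP in the gas phase lies 19.6 kcal/mol over the calculated value.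

B: Beyond the saddle point, what is left of the two bonds to nitrogen?

A: At 74% of the stretch of the path in which the bonds change the electronic energy at B3LYP-D3(BJ)/def2-SVP in the gas phase is 11.0 kcal/mol below the minimum at the reactant end of the path, with C7-N4 at 2.33 Å (bond order 0.11), C3-N9 at 2.21 Å (0.14).

B: Does the whole change run as one event?

A: The blind forecast that the path would run in one stage holds: along the path the bonds change in one stage.

B: Then the last question: what about the sequence of the two carbon-nitrogen bonds?

A: C7-N4 reaches half of its change at 33% of the stretch of the path in which the bonds change. C3-N9 reaches half of its change at 42% of that stretch. The blind forecast that C7-N4 would change before C3-N9 along the path has the numbers leaning for it: they put C7-N4 ahead, though not by enough on every measure for a firm call.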